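When `c1cc([C:9]#[CH:2])ccn1` meets `C1CC[CH:5]=[N+:3]([O-:1])C1`, which carbon of the triple bond ends up on the oxygen?

Begin with what the drawings settle. In the ring partner, C5 is double-bonded to N3, N3 carries a formal positive charge, and O1 on N3 carries a formal negative one. In the other partner, C9 bears the pyridine ring and C2 carries a hydrogen, with the triple bond between them. The ends of the C5-N3-O1 unit can meet the ends of C9-C2 in two ways.

The first way is drawn as `C1CC[CH:5]=[N+:3]([O-:1])C1.c1cc([C:9]#[CH:2])ccn1>>c1cc([C:9]2=[CH:2][O:1][N:3]3CCCC[C@H:5]32)ccn1`. Here C5-C9 and O1-C2 form: this is the substituted carbon at carbon path. The second way is drawn as `C1CC[CH:5]=[N+:3]([O-:1])C1.c1cc([C:9]#[CH:2])ccn1>>c1cc([C:9]2=[CH:2][C@H:5]3CCCC[N:3]3[O:1]2)ccn1`. Here C5-C2 and O1-C9 form: this is the substituted carbon at oxygen path. Each way makes two bonds and closes a new ring of five atoms from C5, N3, O1, C2 and C9. In each product C5-N3 has dropped to a single bond, and the triple bond between C2 and C9 has become a double bond.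

The drawings leave three things open. How far has each new bond come at each transition state? How high is each barrier? Can the two paths be told apart by those barriers?

The first question needs a definition: by bond order is meant the Wiberg bond order in the IAO basis, by charge the IAO charge, at B3LYP-D3(BJ)/def2-SVP. Take the substituted carbon at carbon path, where the reacting atoms form a ring of five atoms at the transition state. There, C5-C9 has made 26% of its change in bond order at the transition state of the substituted carbon at carbon path, and O1-C2 has made 41% of its change in bond order. The rival transition state has a ring of five reacting atoms as well. For that structure, C5-C2 has made 35% of its change in bond order at the transition state of the substituted carbon at oxygen path, and O1-C9 has made 24% of its change in bond order. Where do these structures stand along their paths? In the calculation, the transition state is early in both paths.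

Heights mean little until the convention behind them is fixed. The setting, unless another is named: electronic energy, ωB97M-V/def2-TZVP//B3LYP-D3(BJ)/def2-SVP, the gas phase, with a barrier measured from the separated molecules.

What do the two paths come to? The barrier in electronic energy above the separated molecules at ωB97M-V/def2-TZVP//B3LYP-D3(BJ)/def2-SVP in the gas phase on the substituted carbon at carbon path, 9.3 kcal/mol, and that on the substituted carbon at oxygen path, 8.5 kcal/mol, are about the same. How wide is the gap between them? The barrier in electronic energy above the separated molecules at ωB97M-V/def2-TZVP//B3LYP-D3(BJ)/def2-SVP in the gas phase of the substituted carbon at oxygen path and that of the substituted carbon at carbon path lie 0.8 kcal/mol apart, which counts as about the same. And the verdict on the two paths? The substituted carbon at oxygen path and the substituted carbon at carbon path lie too close to name a winner.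

A sceptic still asks what differs between the two transition states. Start with the two atoms of the ring partner that take up new bonds. At C5, the charge on C5 at the transition state of the substituted carbon at carbon path, -0.01 e, and that at the transition state of the substituted carbon at oxygen path, -0.03 e, are about the same. At O1, the charge on O1 at the transition state of the substituted carbon at oxygen path, -0.45 e, is more negative than that at the transition state of the substituted carbon at carbon path, -0.39 e. Now the two carbons of the former triple bond. The substituted carbon at carbon path shows a charge of -0.14 e on C9 at the transition state of the substituted carbon at carbon path and a charge of -0.10 e on C2. The substituted carbon at oxygen path shows a charge of -0.26 e on C2 at the transition state of the substituted carbon at oxygen path and a charge of 0.01 e on C9.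

The products remain to be asked about: `C1=C(c2ccncc2)[C@@H]2CCCCN2O1` on one path and `C1=C(c2ccncc2)ON2CCCC[C@H]12` on the other. How do they compare in energy? The reaction energy in electronic energy between the separate, relaxed molecules of the two sides at ωB97M-V/def2-TZVP//B3LYP-D3(BJ)/def2-SVP in the gas phase on the substituted carbon at carbon path, -49.8 kcal/mol, is higher than that on the substituted carbon at oxygen path, -51.7 kcal/mol.

One last test concerns the level that supplied the geometries: what do the barriers look like there? The barrier in electronic energy above the separated molecules at B3LYP-D3(BJ)/def2-SVP in the gas phase on the substituted carbon at oxygen path, 3.3 kcal/mol, is lower than that on the substituted carbon at carbon path, 4.6 kcal/mol.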